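In `C[C:5]1=[CH:4]C[CH:9]=[CH:7]1.N#C[CH:3]=[CH2:8]>>C[C:5]1=[CH:7][C@H:9]2C[C@@H:4]1[C@@H:3](C#N)[CH2:8]2`, a methyl group sits on C5, next to the reacting atom C4, and a cyano group sits directly on the reacting atom C3. As drawn, from left to right, this step is a Diels-Alder reaction. The diene, `C[C:5]1=[CH:4]C[CH:9]=[CH:7]1`, is a five-membered carbon ring with double bonds at C4-C5 and C7-C9, linked by the single bond C5-C7. At its reacting atoms, C4 and C9 each carry one hydrogen and are both attached to the same unlabelled methylene carbon. The other reactant, `[CH2:8]=[CH:3]C#N`, is an alkene with its double bond at C3-C8: C3 carries one hydrogen besides the cyano group, and C8 is a methylene end. The product, `C[C:5]1=[CH:7][C@@H:9]2[CH2:8][C@H:3](C#N)[C@H:4]1C2`, is one bicyclic molecule: a six-membered ring runs through C3, C4, C5, C7, C9 and C8, and the unlabelled methylene carbon bridges C4 and C9. New on the product side are the single bonds C4-C3 and C9-C8. C5-C7 rises to a double bond. C4-C5 drops to a single bond, C7-C9 drops to a single bond, and C3-C8 drops to a single bond. C3, C4 and C9 are drawn with defined configuration in the product. The energies are electronic, in the gas phase; only the level of the energy changes: the geometries are those of B3LYP-D3(BJ)/def2-SVP; a reaction energy is the difference between the separate, relaxed molecules of the two sides. This step's reaction energy reads -30.5 kcal/mol at M06-2X/def2-TZVP and -33.1 kcal/mol at ωB97M-V/def2-TZVP; that is a shift of -2.6 kcal/mol. Within the class, over 4,069 counted steps, the shift has its median at -2.7 kcal/mol; -4.1 kcal/mol to -1.8 kcal/mol holds eight of ten; among those counted, this step lies inside that span. With a further step of this class in hand, the reaction energy at ωB97M-V/def2-TZVP is estimated as the one at M06-2X/def2-TZVP less 2.7 kcal/mol; the margin is 1.4 kcal/mol, that span's farthest reach from its median; the margin is on the shift between the two levels alone, not on how accurate either level is. Applied to this step, the rule turns -30.5 kcal/mol into -33.2 kcal/mol (less 2.7 kcal/mol), where ωB97M-V/def2-TZVP gives -33.1 kcal/mol, 0.1 kcal/mol away, inside the margin.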